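`C[C:8](=[O:9])[C@H:2](c1ccncc1)[SiH3:6]`

How does exchanging the 4-pyridyl group on C2 for a difluoromethyl group affect the shift of silicon from C2 to O9?

In `C[C:8](=[O:9])[C@H:2](c1ccncc1)[SiH3:6]>>C/[C:8]([O:9][SiH3:6])=[CH:2]/c1ccncc1` C2 carries a hydrogen, the silyl group and the 4-pyridyl group, and it stands next to the carbonyl carbon C8, whose oxygen O9 is the atom that receives silicon. The other member, `C[C:8](=[O:9])[C@@H:2]([SiH3:6])C(F)F`, has the difluoromethyl group on C2, and that is the one change. Si6-C2 breaks and Si6-O9 forms in the same step, and C2-C8 gains double-bond character and C8-O9 drops to a single bond. The varied group sits directly on C2, an atom that loses a bond.

The forecaster expected C2 to take on negative charge and to flatten as silicon left. The forecaster reasoned that the 4-pyridyl group would pass this charge into its ring and onto the ring nitrogen. It thought the difluoromethyl group would stabilise that charge only inductively, and that this help would be smaller. The forecaster concluded that the 4-pyridyl member would have the lower barrier; it reasoned that the gap would be the size of that advantage.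

Unless something else is named, an energy here is an electronic energy at ωB97M-V/def2-TZVP on geometries from B3LYP-D3(BJ)/def2-SVP in the gas phase, and a barrier is counted from the reactant at its lowest located minimum. The blind forecast that the 4-pyridyl member would have the lower barrier holds: the barrier in electronic energy above the reactant at its lowest located minimum at ωB97M-V/def2-TZVP//B3LYP-D3(BJ)/def2-SVP in the gas phase for the 4-pyridyl member, 27.7 kcal/mol, is lower than that for the difluoromethyl member, 30.5 kcal/mol. On the size of the gap, the blind forecast of 2.5 kcal/mol for the gap by which the 4-pyridyl member would lie below the other, both barriers taken in electronic energy above the reactant at its lowest located minimum at ωB97M-V/def2-TZVP//B3LYP-D3(BJ)/def2-SVP in the gas phase, came out 0.3 kcal/mol too small, which counts as a hit. For the exchange itself, the barrier in electronic energy above the reactant at its lowest located minimum at ωB97M-V/def2-TZVP//B3LYP-D3(BJ)/def2-SVP in the gas phase of the difluoromethyl member lies 2.8 kcal/mol above that of the 4-pyridyl member.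

Now the transition states. Bond orders are Wiberg bond orders in the IAO basis, at B3LYP-D3(BJ)/def2-SVP. The group sits on C2. The bond to ask about next is Si6-C2, the one that C2 gives up. Across the pair, the two members are about the same in the mean share of their change in bond order that the two forming and breaking bonds have made, the share of its change in bond order that Si6-C2 has made and the synchronicity, all at the transition state. At the oxygen, Si6-O9 has made 53% of its change in bond order at the transition state of the 4-pyridyl member, and Si6-O9 has made 58% of its change in bond order at the transition state of the difluoromethyl member. Within the 4-pyridyl member, at the transition state of the 4-pyridyl member, Si6-C2 and Si6-O9 are about equally far along. As for the position on the path, the transition state is central in both members.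

As for where the step ends, the reaction energy in electronic energy between the separate, relaxed molecules of the two sides at ωB97M-V/def2-TZVP//B3LYP-D3(BJ)/def2-SVP in the gas phase for the 4-pyridyl member, -10.1 kcal/mol, is lower than that for the difluoromethyl member, -7.6 kcal/mol. For the level used for the geometries, the barrier in electronic energy above the reactant at its lowest located minimum at B3LYP-D3(BJ)/def2-SVP in the gas phase for the 4-pyridyl member, 30.6 kcal/mol, is lower than that for the difluoromethyl member, 34.2 kcal/mol.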